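What can be said before any energy is known? Start with the drawing: `F[C:3]Cl.Clc1ccc([SiH3:7])cc1>>F[C@@H:3](Cl)[SiH2:7]c1ccc(Cl)cc1`. On the left, C3 carries one fluorine and one chlorine and bears no hydrogen. Si7 carries H7, two further hydrogens and a benzene ring, and that ring has a chlorine on the carbon opposite the silicon. On the right, C3 bears fluorine, chlorine, Si7 and the former H7. Three bond changes can be read from this: C3-Si7 forms, C3-H7 forms and Si7-H7 breaks. As drawn, from left to right, this step is an insertion of a singlet carbene into the Si-H bond of a hydrosilane. The ring and its chlorine stand unchanged on both sides.

A sceptic now asks for a number, and asks what sort of number. How high is the barrier of this step? Counted from where, in which kind of energy, by which method, in which surroundings? If one of those choices changes, does the number move with it, and by how much? And where does the step end?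

A quoted barrier needs its conventions stated. Here, the level is ωB97M-V/def2-TZVP//B3LYP-D3(BJ)/def2-SVP in the gas phase, the energies are given in electronic energy and a barrier is counted from the complex of the two partners, unless something else is named. The saddle point of this step presents a barrier of 8.2 kcal/mol at ωB97M-V/def2-TZVP//B3LYP-D3(BJ)/def2-SVP in the gas phase, in electronic energy, above the complex of the two partners.

Does that figure belong to the saddle point, or to the method that priced it? The test is to keep the structures fixed and change only the method. Keeping the structures of the saddle point and of the minima on both sides as B3LYP-D3(BJ)/def2-SVP gave them, the barrier in electronic energy above the complex of the two partners in the gas phase is 8.0 kcal/mol at B3LYP-D3(BJ)/def2-SVP, 7.2 kcal/mol at B3LYP/6-31G(d), 9.0 kcal/mol at M06-2X/6-311+G(d,p), 8.2 kcal/mol at M06-2X/6-31G(d) and 8.2 kcal/mol at ωB97M-V/def2-TZVP. Each pairing with the reference deserves its own look. For the first pairing, with B3LYP-D3(BJ)/def2-SVP as the reference, B3LYP/6-31G(d)//B3LYP-D3(BJ)/def2-SVP moves the barrier, counted from the complex of the two partners, by no more than 0.8 kcal/mol, in electronic energy in the gas phase: the two values count as about the same. For the second, with B3LYP-D3(BJ)/def2-SVP as the reference, M06-2X/6-31G(d)//B3LYP-D3(BJ)/def2-SVP moves the barrier, counted from the complex of the two partners, by no more than 0.2 kcal/mol, in electronic energy in the gas phase: the two values count as about the same. For the third, with B3LYP-D3(BJ)/def2-SVP as the reference, M06-2X/6-311+G(d,p)//B3LYP-D3(BJ)/def2-SVP moves the barrier, counted from the complex of the two partners, by no more than 1.0 kcal/mol, in electronic energy in the gas phase: the two values count as about the same.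

Every figure so far belongs to one medium. What happens when the medium changes and the method stays put? Two continuum models of each of two solvents can answer that. At B3LYP-D3(BJ)/def2-SVP, in electronic energy, a conductor-like polarizable continuum model of acetonitrile in place of the gas phase moves the barrier, counted from the complex of the two partners, by 0.4 kcal/mol: the two values count as about the same. With the second model of that solvent, at B3LYP-D3(BJ)/def2-SVP, in electronic energy, the SMD (solvation model based on density) continuum model of acetonitrile in place of the gas phase moves the barrier, counted from the complex of the two partners, by 0.3 kcal/mol: the two values count as about the same. The other solvent comes next: at B3LYP-D3(BJ)/def2-SVP, in electronic energy, a conductor-like polarizable continuum model of toluene in place of the gas phase moves the barrier, counted from the complex of the two partners, by 0.3 kcal/mol: the two values count as about the same. With its second model, at B3LYP-D3(BJ)/def2-SVP, in electronic energy, the SMD (solvation model based on density) continuum model of toluene in place of the gas phase moves the barrier, counted from the complex of the two partners, by 0.8 kcal/mol: the two values count as about the same.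

One question remains: where does the step lead? The path ends with a -65.4 kcal/mol reaction energy at B3LYP-D3(BJ)/def2-SVP in the gas phase, in electronic energy, between the minima at the two ends of the path. The step closes with a -64.7 kcal/mol reaction energy at ωB97M-V/def2-TZVP//B3LYP-D3(BJ)/def2-SVP in the gas phase, in electronic energy, between the minima at the two ends of the path.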